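In `c1ccc([N-:7][N+:4]#[CH:6])cc1` the phenyl ring is bonded to N7, which is drawn with a minus sign; N7 is bonded to N4, drawn with a plus sign, and N4 is joined by a triple bond to C6, a carbon that bears one hydrogen and no other group. A chain of three atoms runs from N7 through N4 to C6: its outer atoms are the phenyl-bearing nitrogen and a carbon with hydrogen alone. In `CO[C:9]#[CH:5]` the methoxy group is bonded through its oxygen to C9, and C9 is joined by a triple bond to C5, which bears one hydrogen. This partner has two unlike reacting atoms as well: one carbon with the methoxy group, one carbon with hydrogen alone. Two unlike reacting atoms on each molecule allow two pairings, and each pairing closes a ring of five atoms.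

Drawn as `c1ccc([N-:7][N+:4]#[CH:6])cc1.CO[C:9]#[CH:5]>>CO[c:9]1[n:7](-c2ccccc2)[n:4][cH:6][cH:5]1`, one pairing joins C9 to N7 and C5 to C6: N7-C9 and C6-C5 form, and the product `COc1ccnn1-c1ccccc1` has the methoxy-bearing carbon bonded directly to the phenyl-bearing nitrogen. This is the path of the substituted carbon at nitrogen. Drawn as `c1ccc([N-:7][N+:4]#[CH:6])cc1.CO[C:9]#[CH:5]>>CO[c:9]1[cH:6][n:4][n:7](-c2ccccc2)[cH:5]1`, the other pairing joins C9 to C6 and C5 to N7: C6-C9 and N7-C5 form, and in the product `CO[c:9]1[cH:6][n:4][n:7](-c2ccccc2)[cH:5]1` the methoxy-bearing carbon is bonded to C6, while C5, with its one hydrogen, is bonded to the phenyl-bearing nitrogen. This is the path of the substituted carbon at carbon. Both rings hold the same five atoms, and their sequence around the ring differs. Three questions are open. How high is the barrier on each path? Can the two paths be separated at all? Where do the two transition states differ?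

In both transition states the reacting atoms form a ring of five atoms. Charges are IAO charges and bond orders are Wiberg bond orders in the IAO basis, at B3LYP-D3(BJ)/def2-SVP. How far have the new bonds come on the path of the substituted carbon at nitrogen? C6-C5 has covered 16% of the way to its product bond order at the transition state of the substituted carbon at nitrogen path, and N7-C9 has covered 13% of the way to its product bond order. The same question goes to the path of the substituted carbon at carbon, where other pairs of atoms are bonding. C6-C9 has covered 18% of the way to its product bond order at the transition state of the substituted carbon at carbon path, and N7-C5 has covered 12% of the way to its product bond order.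

Now the heights of the two barriers. The level is ωB97M-V/def2-TZVP//B3LYP-D3(BJ)/def2-SVP in the gas phase, the energies are given in electronic energy and a barrier is counted from the separated molecules, unless something else is named. With that convention, the barrier in electronic energy above the separated molecules at ωB97M-V/def2-TZVP//B3LYP-D3(BJ)/def2-SVP in the gas phase on the substituted carbon at carbon path, 8.9 kcal/mol, and that on the substituted carbon at nitrogen path, 8.3 kcal/mol, are about the same. Between the two paths, the barrier in electronic energy above the separated molecules at ωB97M-V/def2-TZVP//B3LYP-D3(BJ)/def2-SVP in the gas phase of the substituted carbon at nitrogen path and that of the substituted carbon at carbon path lie 0.6 kcal/mol apart, which counts as about the same. The substituted carbon at nitrogen path and the substituted carbon at carbon path lie too close to name a winner.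

What can be said of the transition states themselves? The transition state is early in both paths. Which of the two new bonds is in front on the path of the substituted carbon at nitrogen? C6-C5 and N7-C9 are about equally far along at the transition state of the substituted carbon at nitrogen path. And the charges on the reacting atoms? The two paths are about the same in the charge on C6 and the charge on N7, all at the transition state. For the two atoms of the methoxy-bearing molecule, the optimised structure has a charge of 0.16 e on C9 at the transition state of the substituted carbon at nitrogen path beside a charge of -0.34 e on C5. The rival structure carries a charge of 0.13 e on C9 at the transition state of the substituted carbon at carbon path beside a charge of -0.32 e on C5.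

Between the two products, the reaction energy in electronic energy between the separate, relaxed molecules of the two sides at ωB97M-V/def2-TZVP//B3LYP-D3(BJ)/def2-SVP in the gas phase on the substituted carbon at carbon path, -114.2 kcal/mol, is higher than that on the substituted carbon at nitrogen path, -117.6 kcal/mol. A second pair of barriers stands beside the pair already given: the barrier in electronic energy above the separated molecules at B3LYP-D3(BJ)/def2-SVP in the gas phase on the substituted carbon at carbon path, 5.8 kcal/mol, and that on the substituted carbon at nitrogen path, 5.2 kcal/mol, are about the same.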